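`N#C[C:9]1=[C:6](OC(F)(F)F)[C@@H:7]2O[C@H:2]1[CH:8]=[CH:1]2`

The trifluoromethoxy group on C6 stands next to the reacting atom C7, and the cyano group on C9 stands next to the reacting atom C2, in the step `N#C[C:9]1=[C:6](OC(F)(F)F)[C@@H:7]2O[C@H:2]1[CH:8]=[CH:1]2>>N#C[c:9]1[c:6](OC(F)(F)F)[cH:7]o[cH:2]1.[CH:1]#[CH:8]`. As drawn, from left to right, this step is a retro-Diels-Alder loss of an alkyne from a 7-oxanorbornadiene to a furan.

What is the molecule on the left? `N#C[C:9]1=[C:6](OC(F)(F)F)[C@H:7]2[CH:1]=[CH:8][C@@H:2]1O2` has a six-membered carbon ring running C7, C6, C9, C2, C8, C1, with one oxygen bridging C7 and C2. The ring carries two double bonds, C6-C9 and C8-C1. C7, C2, C8 and C1 each bear one hydrogen and no other substituent.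

What stands on the right? `N#C[c:9]1[cH:2]o[cH:7][c:6]1OC(F)(F)F` is a furan, a five-membered ring of the oxygen with C7, C6, C9 and C2, and it bears its two substituents on the adjacent carbons C6 and C9. `[CH:1]#[CH:8]` is ethyne, built from C1 and C8.

Which bonds are gone, and which are new? C7-C1 breaks, and C2-C8 breaks. No pair of atoms unbonded on the left is bonded on the right. In the furan drawn with localised bonds, C6-C9 drops to a single bond, and C7-C6 and C9-C2 rise to double bonds. The double bond C8-C1 becomes the triple bond of ethyne.

Both levels are run on one set of geometries, from B3LYP-D3(BJ)/def2-SVP; all energies are electronic energies in the gas phase; each reaction energy is taken between the separate, relaxed molecules of the two sides. At M06-2X/def2-TZVP this step's reaction energy is 16.9 kcal/mol; at ωB97M-V/def2-TZVP it is 20.6 kcal/mol, a shift of +3.7 kcal/mol. Among the 242 steps counted for this class, the median shift is +4.5 kcal/mol and eight of ten fall between +3.7 kcal/mol and +5.5 kcal/mol; this step is among those counted and lies at the lower end of that span. Given a further step of the class, the estimate of the reaction energy at ωB97M-V/def2-TZVP is the value at M06-2X/def2-TZVP plus 4.5 kcal/mol; the margin is 1.0 kcal/mol, that span's farthest reach from its median; what the margin covers is the shift's spread among the counted steps, not the error of either level. Applied to this step, the rule turns 16.9 kcal/mol into 21.4 kcal/mol (plus 4.5 kcal/mol); the value computed at ωB97M-V/def2-TZVP is 20.6 kcal/mol, 0.8 kcal/mol away, inside the margin.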